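As drawn, the reactant `[H]/N=[CH:2]\[CH2:1][CH:6](N)[CH2:9]O` is a chain in which the imine carbon C2 is joined to the methylene carbon C1, which is joined to C6. C6 bears an amino group and is joined to C9, the carbon of the hydroxymethyl group. The products are `N[CH:6]=[CH2:1]` and `[H]/N=[CH:2]/[CH2:9]O`. No hydrogen changes its place. The bond C9-C2 forms, C6-C9 breaks and C1-C2 breaks, while C6-C1 rises to a double bond. The reacting atoms C2, C1, C6 and C9 make up a ring of four atoms at the transition state, so the hydroxymethyl carbon passes from the amino-bearing carbon to the imine carbon across that ring.

What would one expect from these structures alone? The forecaster reasoned that a four-centre passage of this kind has no way of keeping all the contacts bonding at once. It reasoned that the transition state should carry unpaired-electron character, and that the barrier should lie close to the strength of a carbon-carbon single bond. On the sequence, the forecaster argued from what each cleavage would leave behind. Stretching C6-C9 would put unpaired density on C6, where the lone pair of the amino group was expected to steady it. The forecaster thought that the departing C9 could meanwhile begin to bond to the imine carbon. Stretching C1-C2 would, in the forecaster's view, leave a poorly supported centre on the imine carbon and another on a plain methylene. The forecaster concluded that C6-C9 would change before C1-C2. The forecaster inferred from this ordering that the path would pass through its one transition state in two stages. It reasoned that the transition state would be central, since the migration should be partly done there with C1-C2 still to go.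

Two conventions are needed for following the path. On the energies, unless something else is named, an energy here is an electronic energy at B3LYP-D3(BJ)/def2-SVP in the gas phase, and a barrier is counted from the minimum at the reactant end of the path. On the electronic descriptors, charges are IAO charges and bond orders are Wiberg bond orders in the IAO basis.

At the reactant end, the things to look at are the distance from C9 to the imine carbon and the state of the bond that ties C9 to C6: at 1% of the stretch of the path in which the bonds change the electronic energy at B3LYP-D3(BJ)/def2-SVP in the gas phase is 25.6 kcal/mol above the minimum at the reactant end of the path, with C9-C2 at 2.54 Å (bond order 0.02), C6-C9 at 1.85 Å (0.84), C1-C2 at 1.50 Å (1.01). The next place to inspect is the top of the profile, with the same three bonds in view. There, at 47% of that stretch the energy is 72.3 kcal/mol, with C9-C2 at 1.96 Å (bond order 0.57), C6-C9 at 2.49 Å (0.18), C1-C2 at 1.55 Å (0.93).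

Where the transition state lies can be put in one sentence. The blind forecast that the transition state would be central holds: judged by how far the bond changes have come, the transition state is central. As for the sequence of the two cleavages, the forecast that C6-C9 would change before C1-C2 along the path holds: along the path C6-C9 changes before C1-C2. The new bond can be set against the second cleavage as well: along the path C1-C2 lags behind C9-C2. The shape of the path is a separate question, and here the blind forecast that the path would run in two stages does not hold: along the path the bonds change in one stage.

There remains the height of the climb. The path's own level yields a 72.3 kcal/mol barrier in electronic energy above the minimum at the reactant end of the path at B3LYP-D3(BJ)/def2-SVP in the gas phase. A single-point energy on the same geometries gives a 79.3 kcal/mol barrier in electronic energy above the minimum at the reactant end of the path at ωB97M-V/def2-TZVP//B3LYP-D3(BJ)/def2-SVP in the gas phase. Against the path's own value, the blind forecast of 65.0 kcal/mol for the barrier in electronic energy above the minimum at the reactant end of the path at B3LYP-D3(BJ)/def2-SVP in the gas phase lies 7.3 kcal/mol under the calculated value.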